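Five atoms make up the ring in which the bonds change, and the drawing shows all of them: `COC(=O)[C:4](C)=[N+:8]=[N-:2].c1coc(C[C:6]#[CH:9])n1>>COC(=O)[C@:4]1(C)[N:8]=[N:2][C:6](Cc2ncco2)=[CH:9]1`. They are C4, N8 and N2 of the diazo compound and C6 and C9 of the alkyne. The step drawn here, read from left to right, is a 1,3-dipolar cycloaddition of a diazo compound to an alkyne.

On the left, C4 carries a methyl group and the ester group and is joined to N8, with N2 at the outer end; N8 has the formal plus charge and N2 the formal minus charge. On the alkyne, C9 is the end carbon with its hydrogen, and C6 carries the methylene group that leads to the oxazole ring. Two bonds form: C4-C9 and N2-C6. The drawing pairs the atoms that way round, C4 with the hydrogen-bearing carbon and N2 with the carbon that holds the side chain. C4-N8 drops to a single bond, and C9-C6 goes from a triple bond to a double bond. On the right, C4 is a ring carbon that keeps its methyl and ester groups, now with single bonds to N8 and C9. The ester group and the oxazole ring are drawn alike on both sides.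

That much is plain from the structures. What they leave open is where the transition state lies along the path, how high it stands, how far the two new bonds have come there, and what the step yields in energy.

Here the level is B3LYP-D3(BJ)/def2-SVP in the gas phase, energies are told in electronic energy and a barrier is measured from the complex of the two partners, save where something else is named. The bond orders are of Wiberg's kind, in the IAO basis and the charges are IAO charges.

Keep an eye on the gaps C4-C9 and N2-C6. 2% of the way along the stretch of the path in which the bonds change, the electronic energy at B3LYP-D3(BJ)/def2-SVP in the gas phase lies 13.7 kcal/mol above the complex of the two partners; C4-C9 measures 2.56 Å (bond order 0.06), N2-C6 measures 2.58 Å (0.05).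

Where does the transition state lie? The transition state lies at 33% of the stretch of the path in which the bonds change. How high is that pass? The climb comes out as a 21.6 kcal/mol barrier above the complex of the two partners, in electronic energy at B3LYP-D3(BJ)/def2-SVP in the gas phase, next to a 22.2 kcal/mol barrier above the complex of the two partners, in electronic energy at ωB97M-V/def2-TZVP//B3LYP-D3(BJ)/def2-SVP in the gas phase. How far have the two new bonds come there? Early or late is judged here by the bond orders: on average the two forming bonds have come 28% of their way at the transition state (early under 40%, late over 60%), which makes it early; the place on the way, in per cent of the stretch, is a second measure. The path runs in one stage.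

Back to C4-C9 and N2-C6, the two bonds being made. 50% of the way along the stretch of the path in which the bonds change, the electronic energy at B3LYP-D3(BJ)/def2-SVP in the gas phase lies 16.7 kcal/mol above the complex of the two partners; C4-C9 measures 2.01 Å (bond order 0.56), N2-C6 measures 2.10 Å (0.49).

At 50% of that stretch the path is not yet at its end: the energy there lies 55.9 kcal/mol above the minimum at the product end of the path. The step comes out with a reaction energy of -39.2 kcal/mol between the minima at the two ends of the path, in electronic energy at B3LYP-D3(BJ)/def2-SVP in the gas phase.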